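`CC(=O)/[CH:9]=[CH:3]/[CH:6]=[CH2:7].Clc1ccccc1[CH:8]=[O:1]`

One thing changes between our two reactions: the group on C8, the aldehyde carbon, is 2-chlorophenyl in one member and 1,3-dioxolan-2-yl in the other. Let us draw them. The 2-chlorophenyl member runs `CC(=O)/[CH:9]=[CH:3]/[CH:6]=[CH2:7].Clc1ccccc1[CH:8]=[O:1]>>CC(=O)[C@@H:9]1[CH:3]=[CH:6][CH2:7][C@H:8](c2ccccc2Cl)[O:1]1`, and the 1,3-dioxolan-2-yl member runs `CC(=O)/[CH:9]=[CH:3]/[CH:6]=[CH2:7].C1COC([CH:8]=[O:1])O1>>CC(=O)[C@@H:9]1[CH:3]=[CH:6][CH2:7][C@H:8](C2OCCO2)[O:1]1`. The diene `[CH2:7]=[CH:6]/[CH:3]=[CH:9]/C(C)=O` is the same partner in both. Reading the drawings, two bonds form, C7-C8 and C9-O1. In the same step C8-O1, C3-C9 and C7-C6 each drop to a single bond, and C6-C3 rises to a double bond. The swapped group therefore stands directly on an atom that gains a bond.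

What does the swap do to the barrier? What happens at the new bond on C8, and what happens at C9-O1, where O1 is the atom bonded to C8? How evenly do the two new bonds grow in each member? Where does each step end?

We begin with the energies. For our bookkeeping, unless something else is named, barriers are counted from the separated molecules and given in electronic energy, in the gas phase, at ωB97M-V/def2-TZVP//B3LYP-D3(BJ)/def2-SVP. Turning to the barrier, going from the 2-chlorophenyl member to the 1,3-dioxolan-2-yl member lowers the barrier in electronic energy above the separated molecules at ωB97M-V/def2-TZVP//B3LYP-D3(BJ)/def2-SVP in the gas phase by 3.4 kcal/mol, from 22.6 kcal/mol to 19.2 kcal/mol.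

Now we look at each transition state. Where we speak of how far a bond has come, by bond order is meant the Wiberg bond order in the IAO basis, at B3LYP-D3(BJ)/def2-SVP. The swapped group stands on C8. We turn to C7-C8, the new bond at that atom. In the calculation, the share of its change in bond order that C7-C8 has made at the transition state of the 2-chlorophenyl member, 52%, and that at the transition state of the 1,3-dioxolan-2-yl member, 52%, are about the same. Now C9-O1, the other new bond. For this one the optimised structures show that the share of its change in bond order that C9-O1 has made at the transition state of the 1,3-dioxolan-2-yl member, 28%, is smaller than that at the transition state of the 2-chlorophenyl member, 40%. Within the 1,3-dioxolan-2-yl member itself, at the transition state of the 1,3-dioxolan-2-yl member, C7-C8 is further along than C9-O1.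

Let us set the two new bonds side by side in each member. Here the mean share of their change in bond order that the two forming bonds have made at the transition state of the 1,3-dioxolan-2-yl member, 40%, is smaller than that at the transition state of the 2-chlorophenyl member, 46%. How evenly do they change? On that count, the synchronicity at the transition state of the 2-chlorophenyl member, 0.87, is larger than that at the transition state of the 1,3-dioxolan-2-yl member, 0.71. And where do these saddle points stand on the path? Computed, the transition state is central in both members.

Where does the step end for each member, once the ring has closed? For the two products, the reaction energy in electronic energy between the separate, relaxed molecules of the two sides at ωB97M-V/def2-TZVP//B3LYP-D3(BJ)/def2-SVP in the gas phase for the 2-chlorophenyl member, -22.9 kcal/mol, is higher than that for the 1,3-dioxolan-2-yl member, -28.8 kcal/mol. Back at the barriers, for a second view of the pair, the barrier in electronic energy above the separated molecules at B3LYP-D3(BJ)/def2-SVP in the gas phase for the 1,3-dioxolan-2-yl member, 12.5 kcal/mol, is lower than that for the 2-chlorophenyl member, 17.8 kcal/mol.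

Does the share of change made by C9-O1 at the transition state go along with the barrier in this pair?

In this pair the lower barrier in electronic energy above the separated molecules at ωB97M-V/def2-TZVP//B3LYP-D3(BJ)/def2-SVP in the gas phase goes with the smaller share of its change in bond order that C9-O1 has made at the transition state.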